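`CC(C)(C)[C:1]1=[C:4](C(F)(F)F)[C:8](=[O:5])[C:3](=[O:10])[O:9]1`

The question is how high the barrier stands for four ring compounds that lose carbon monoxide and differ only in the group on C4, and which other quantity changes from member to member.

Start at the reacting atoms as drawn. C1 carries a tert-butyl group and is bonded to the ring oxygen O9. C4 is its double-bond partner and carries the group that varies. C8 is a ketone carbon with O5, and C3, the carbon bearing O10, stands between C8 and O9. The ring as drawn holds five atoms, four carbons and one oxygen, in all four members.

The reaction of the trifluoromethyl member shows the common change: `CC(C)(C)[C:1]1=[C:4](C(F)(F)F)[C:8](=[O:5])[C:3](=[O:10])[O:9]1>>CC(C)(C)[C:1]([C:4](C(F)(F)F)=[C:8]=[O:5])=[O:9].[C-:3]#[O+:10]`. The bonds O9-C3 and C3-C8 break, and C3 leaves with O10 as carbon monoxide. C8-C4 rises to a double bond, C4-C1 drops to a single bond, O9-C1 rises to a double bond and C3-O10 rises to a triple bond. The open chain that remains has a ketene at C4 and C8 and a ketone at C1.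

What differs stands on C4, which is bonded to both C1 and C8. The trifluoromethyl member is `CC(C)(C)[C:1]1=[C:4](C(F)(F)F)[C:8](=[O:5])[C:3](=[O:10])[O:9]1`, the trifluoroacetyl member `CC(C)(C)[C:1]1=[C:4](C(=O)C(F)(F)F)[C:8](=[O:5])[C:3](=[O:10])[O:9]1`, the acetyl member `CC(=O)[C:4]1=[C:1](C(C)(C)C)[O:9][C:3](=[O:10])[C:8]1=[O:5]` and the fluoro member `CC(C)(C)[C:1]1=[C:4](F)[C:8](=[O:5])[C:3](=[O:10])[O:9]1`. As drawn they fall into three groups. The trifluoroacetyl and acetyl members put a carbonyl carbon on C4. The trifluoromethyl member puts a carbon bearing three fluorines on C4, with no carbonyl in the group. The fluoro member puts a fluorine straight on C4.

From the structures, the forecaster reasoned that a group able to take up electron density from the forming ketene would bring the barrier down. Both acyl groups were expected to do this by conjugation. The forecaster judged that the trifluoroacetyl group would be the stronger acceptor and that it would also destabilize the reactant by competing for the push from O9. That would put the trifluoroacetyl member lowest and the acetyl member next. The trifluoromethyl group should help only through induction and offer no conjugation, so it would come third. The forecaster expected fluorine to be the worst case. It would push lone-pair density onto C4, a ketene carbon thought to hold too much already, and the fluoro member should have the highest barrier.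

For the numbers, what follows is electronic energy at ωB97M-V/def2-TZVP on geometries from B3LYP-D3(BJ)/def2-SVP in the gas phase wherever nothing else is named, with each barrier counted from the reactant at its lowest located minimum. Now the four barriers: the blind forecast that the barriers would rise in the order the trifluoroacetyl member, the acetyl member, the trifluoromethyl member and the fluoro member holds as far as the calculation tells them apart: in rising order of the barrier in electronic energy above the reactant at its lowest located minimum at ωB97M-V/def2-TZVP//B3LYP-D3(BJ)/def2-SVP in the gas phase: the trifluoroacetyl member, 29.8 kcal/mol; the acetyl member, 31.7 kcal/mol, and the trifluoromethyl member, 32.3 kcal/mol, and the fluoro member, 32.5 kcal/mol, about the same. Across the series the calculation finds a range of 2.7 kcal/mol between the lowest and the highest value of the barrier in electronic energy above the reactant at its lowest located minimum at ωB97M-V/def2-TZVP//B3LYP-D3(BJ)/def2-SVP in the gas phase in the series. Beside it stands a range of 2.1 kcal/mol between the lowest and the highest value of the barrier in electronic energy above the reactant at its lowest located minimum at B3LYP-D3(BJ)/def2-SVP in the gas phase in the series.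

Which other quantity changes from member to member? Take the two sides of the reaction as separate molecules: in rising order of the reaction energy in electronic energy between the separate, relaxed molecules of the two sides at ωB97M-V/def2-TZVP//B3LYP-D3(BJ)/def2-SVP in the gas phase: the trifluoroacetyl member, 11.1 kcal/mol; the acetyl member, 12.4 kcal/mol, and the trifluoromethyl member, 13.0 kcal/mol, about the same; the fluoro member, 22.1 kcal/mol.

Now the geometry of the two breaking bonds at the transition state. For the bond to the ring oxygen, in rising order of the length of O9-C3 at the transition state: the acetyl member, 2.10 Å, and the trifluoroacetyl member, 2.11 Å, and the trifluoromethyl member, 2.11 Å, about the same; the fluoro member, 2.23 Å. For the bond between the two carbonyl carbons, in rising order of the length of C3-C8 at the transition state: the trifluoroacetyl member, 2.10 Å, and the acetyl member, 2.11 Å, about the same; the trifluoromethyl member, 2.15 Å; the fluoro member, 2.24 Å.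

The same two bonds can be followed by their bond orders. Bond orders are Wiberg bond orders in the IAO basis, at B3LYP-D3(BJ)/def2-SVP. How far has each bond come toward the product? In rising order of the share of its change in bond order that C3-C8 has made at the transition state: the trifluoroacetyl member, 61%, and the acetyl member, 63%, and the trifluoromethyl member, 65%, about the same; the fluoro member, 73%. For the bond to the ring oxygen, O9-C3 has covered 79% of the way to its product bond order at the transition state of the trifluoroacetyl member, and O9-C3 has covered 79% of the way to its product bond order at the transition state of the acetyl member. In the two remaining members, O9-C3 has covered 80% of the way to its product bond order at the transition state of the trifluoromethyl member, and O9-C3 has covered 85% of the way to its product bond order at the transition state of the fluoro member. For the two acyl members, O9-C3 is further along than C3-C8 at the transition state of the acetyl member, and O9-C3 is further along than C3-C8 at the transition state of the trifluoroacetyl member. The transition state is late in all four members.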